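Question: what does "the barrier" of the rearrangement of `[CH2:3]=[CH:2][C@@H:8]([O:9][C:1](=[CH2:5])OC)C1CCC1` to `COC(=O)CC/C=C/C1CCC1` mean, and how does its value depend on the kind of energy and on the starting point of the count?

The bonds change within a ring of six atoms: C5, C1, O9, C8, C2 and C3, and the transition state has the shape of a chair. C5-C3 forms between the two methylene ends, and O9-C8 breaks. C1-O9 rises to a double bond and becomes the carbonyl of the methyl ester, while C5-C1 drops to a single bond. C8-C2 rises to a double bond next to the cyclobutyl group, and C2-C3 drops to a single bond. The labelled reaction is `CO[C:1]([O:9][C@@H:8](C1CCC1)[CH:2]=[CH2:3])=[CH2:5]>>CO[C:1](=[O:9])[CH2:5][CH2:3]/[CH:2]=[CH:8]/C1CCC1`. How high is the saddle point, in which kind of energy, and counted from where?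

A convention comes ahead of any value: the level is ωB97M-V/def2-TZVP//B3LYP-D3(BJ)/def2-SVP in the gas phase and the energies are given in electronic energy, unless something else is named; a barrier is counted from the reactant at its lowest located minimum. For this rearrangement the calculation finds a barrier of 23.3 kcal/mol in electronic energy above the reactant at its lowest located minimum at ωB97M-V/def2-TZVP//B3LYP-D3(BJ)/def2-SVP in the gas phase.

Now the kind of energy. Zero-point energy is the vibrational energy that a molecule keeps even in its lowest quantum state. With this term included, going from electronic energy to electronic energy with zero-point energy at B3LYP-D3(BJ)/def2-SVP in the gas phase lowers the barrier, counted from the reactant at its lowest located minimum, by 1.5 kcal/mol. The resulting value is a barrier of 21.8 kcal/mol in electronic energy with zero-point energy above the reactant at its lowest located minimum at ωB97M-V/def2-TZVP//B3LYP-D3(BJ)/def2-SVP in the gas phase. The thermal terms come next, and the saddle point then shows a barrier of 21.6 kcal/mol in enthalpy above the reactant at its lowest located minimum at ωB97M-V/def2-TZVP//B3LYP-D3(BJ)/def2-SVP in the gas phase. For the free energy, going from electronic energy to free energy (harmonic, 1 atm) at B3LYP-D3(BJ)/def2-SVP in the gas phase moves the barrier, counted from the reactant at its lowest located minimum, by 0.8 kcal/mol, which counts as about the same. What does the treatment of the low modes do? Here going from electronic energy to free energy (low modes after Grimme, 1 atm) at B3LYP-D3(BJ)/def2-SVP in the gas phase lowers the barrier, counted from the reactant at its lowest located minimum, by 1.2 kcal/mol. What does the standard state do? The harmonic treatment yields a barrier of 22.5 kcal/mol in free energy (harmonic, 1 M) above the reactant at its lowest located minimum at ωB97M-V/def2-TZVP//B3LYP-D3(BJ)/def2-SVP in the gas phase.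

Now the starting point of the count. There is one reactant molecule, yet the path from the saddle point ends in a minimum of its own, which is a second starting point. Counted from there, the computed value is a barrier of 20.4 kcal/mol in electronic energy above the minimum at the reactant end of the path at ωB97M-V/def2-TZVP//B3LYP-D3(BJ)/def2-SVP in the gas phase.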